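Look at the groups on the reacting atoms in this drawing: `Fc1ccc([C:9]#[N+:6][CH2-:5])cc1.C[C@@H](Cl)[CH:1]=[O:8]>>C[C@@H](Cl)[C@H:1]1[C:9](c2ccc(F)cc2)=[N:6][CH2:5][O:8]1`. The step drawn here, read from left to right, is a 1,3-dipolar cycloaddition of a nitrile ylide to a carbonyl group.

The first molecule on the left is `[CH2-:5][N+:6]#[C:9]c1ccc(F)cc1`. Its carbon C9 carries a para-fluorophenyl group and no hydrogen, and a triple bond joins it to N6, which bears a formal positive charge. N6 is also bonded to C5, a methylene end with a formal negative charge. The second molecule on the left, `C[C@@H](Cl)[CH:1]=[O:8]`, is a small aldehyde. Its carbonyl carbon C1 bears one hydrogen and is bonded to a neighbouring carbon that carries a chlorine atom, a methyl group and a hydrogen. That neighbouring carbon is a stereocentre. O8 is the carbonyl oxygen, and it has no other bond on the left.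

The product, `C[C@@H](Cl)[C@@H:1]1[O:8][CH2:5][N:6]=[C:9]1c1ccc(F)cc1`, is one neutral molecule built round a five-membered ring with one oxygen and one nitrogen in it. C9-C1 forms, a new carbon-carbon bond between the aryl-bearing carbon and the carbonyl carbon. C5-O8 forms, a new bond between the methylene carbon and the carbonyl oxygen. C1-O8 drops to a single bond, and no bond is gone outright. The triple bond of the left side appears as a double bond in the ring. C1 has four single bonds on the right, to hydrogen, O8, C9 and the chlorine-bearing carbon, and it is drawn as a new stereocentre. C5 is a ring methylene between N6 and O8.

The energies are electronic, in the gas phase; by reaction energy is meant the difference between the separate, relaxed molecules of the two sides; both levels are run on one set of geometries, from B3LYP-D3(BJ)/def2-SVP. At M06-2X/def2-TZVP this step's reaction energy is -63.2 kcal/mol; at ωB97M-V/def2-TZVP it is -65.0 kcal/mol; that is a shift of -1.8 kcal/mol. For this class (51 counted steps), the shift has its median at -1.4 kcal/mol; -1.8 kcal/mol to -1.0 kcal/mol holds eight of ten; this step, one of those counted, lies at the lower end of that span. For a further step of this class, the estimate of the reaction energy at ωB97M-V/def2-TZVP is the value at M06-2X/def2-TZVP less 1.4 kcal/mol; the margin is 0.4 kcal/mol, as far as that span reaches from the median; the margin is on the shift between the two levels alone, not on how accurate either level is. Worked on this step, -63.2 kcal/mol less 1.4 kcal/mol makes -64.6 kcal/mol; at ωB97M-V/def2-TZVP the calculation gives -65.0 kcal/mol; the difference, 0.4 kcal/mol, is inside the margin.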